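Let us put the step on the board: `[C@]1([C:6](=[CH2:8])C=O)(O)C[C@H](OC(C)=O)C(=C1C=O)CO.[C:9](F)(F)F>>O=CC1[C@](O)(C[C@H](OC(=O)C)C=1CO)[C:6](C=O)[CH2:8][C:9](F)(F)F`. Look at the alkene in the substrate. C8 is the methylene end, with two hydrogens and C6 as its only neighbours. C6 carries a formyl group and is joined to a ring carbon that bears a hydroxyl group. Facing the alkene stands the trifluoromethyl radical, with C9 carrying three fluorines and the unpaired electron. The step is an attack of a carbon radical on the methylene carbon of an alkene that bears a carbonyl group.

What has to change between the two drawings? One bond forms, C8-C9, and none breaks. C8-C6 becomes single. In the product, C6 holds the unpaired electron beside its formyl group, and C8 links C6 to the trifluoromethyl group.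

That leaves us with some questions. How long is C8-C9 in the transition state? How much of the change in C8-C6 shows there? What is the barrier, and where does the step finish?

Take the geometry now. The computation finds a C8-C9 length of 2.53 Å at the saddle, and next to it C8-C6 measuring 1.34 Å at the saddle. We write beside them C8-C6 measuring 1.33 Å at the start of the path and C8-C6 measuring 1.49 Å at the end of the path. The new bond comes out with C8-C9 measuring 1.52 Å at the path's end.

Now we turn to the energies. For these, values are gas-phase electronic energy, measured from the two partners' complex. Both geometries and energies were obtained with OrbMol v2 (a neural network potential). The climb comes out as a barrier of 1.4 kcal/mol. For the balance of the whole step, we write down a reaction energy of -44.2 kcal/mol, between the path's two minima. The barrier counts from one arrangement and conformer of the partners, and a lower one is not ruled out. The potential imitates ωB97M-V/def2-TZVPD.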